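`Cc1cc(-c2ccccc2Cl)c[n:9][c:8]1[N:4]=[N+:5]=[N-:7]`

Notes to self: this one is a single ring closure, so start with the drawing. The ring nitrogen N9 sits directly beside C8, and C8 carries the azide chain N4, N5, N7. The other ring neighbour of C8 bears a methyl group. Further round the six-membered ring, on the carbon two atoms away from N9, hangs a phenyl ring with a chlorine ortho to the link. In the chain, N5 has a formal plus charge and N7 a formal minus charge.

The reaction as drawn is `Cc1cc(-c2ccccc2Cl)c[n:9][c:8]1[N:4]=[N+:5]=[N-:7]>>Cc1cc(-c2ccccc2Cl)c[n:9]2[c:8]1[n:4][n:5][n:7]2`.

The step drawn here, read from left to right, is an azide-tetrazole ring closure.

Reading across the arrow, N9-N7 forms: the end of the chain is now bonded to the ring nitrogen. The product has a five-membered ring of four nitrogens and one carbon, fused to the six-membered ring. The methyl group and the chlorinated phenyl ring stand in the same places on both sides.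

Three things are open. How high is the saddle point between the two ends? Where does the product stand against the reactant? How far do those two numbers differ from level to level?

The saddle point and the minima on both sides were optimised at B3LYP-D3(BJ)/def2-SVP, and every other level here is a single point on those structures. The level is B3LYP-D3(BJ)/def2-SVP in the gas phase, the energies are given in electronic energy and a barrier is counted from the reactant at its lowest located minimum, unless something else is named.

Closing the ring on these structures costs a barrier that comes to 19.9 kcal/mol above the reactant at its lowest located minimum, in electronic energy at B3LYP-D3(BJ)/def2-SVP in the gas phase. Between the two ends, the calculation has a 0.6 kcal/mol reaction energy between the reactant and the product, each at its lowest located minimum, in electronic energy at B3LYP-D3(BJ)/def2-SVP in the gas phase.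

Now the single points. The first one swaps the basis set and keeps the rest. What does the step look like there? The climb comes out as a barrier that comes to 19.8 kcal/mol above the reactant at its lowest located minimum, in electronic energy at B3LYP-D3(BJ)/def2-TZVP//B3LYP-D3(BJ)/def2-SVP in the gas phase. For the two ends, the same structures give a 0.3 kcal/mol reaction energy between the reactant and the product, each at its lowest located minimum, in electronic energy at B3LYP-D3(BJ)/def2-TZVP//B3LYP-D3(BJ)/def2-SVP in the gas phase. Now the shift in the barrier: from B3LYP-D3(BJ)/def2-SVP to B3LYP-D3(BJ)/def2-TZVP//B3LYP-D3(BJ)/def2-SVP the barrier, counted from the reactant at its lowest located minimum, moves by 0.1 kcal/mol: the two values count as about the same; both barriers are in electronic energy in the gas phase.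

The second single point swaps the functional and the basis set at once. What stands there? The ring closure now has a barrier that comes to 22.0 kcal/mol above the reactant at its lowest located minimum, in electronic energy at M06-2X/6-311+G(d,p)//B3LYP-D3(BJ)/def2-SVP in the gas phase. Reactant and product are separated by a -3.4 kcal/mol reaction energy between the reactant and the product, each at its lowest located minimum, in electronic energy at M06-2X/6-311+G(d,p)//B3LYP-D3(BJ)/def2-SVP in the gas phase. Against the starting level, the barrier shift is plain: from B3LYP-D3(BJ)/def2-SVP to M06-2X/6-311+G(d,p)//B3LYP-D3(BJ)/def2-SVP the barrier, counted from the reactant at its lowest located minimum, rises by 2.1 kcal/mol; both barriers are in electronic energy in the gas phase.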